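Question: for the step `C1CC1[N+:3](=[CH2:4])[O-:1].C[C:8](C)=[CH:6]C(=O)C(F)(F)F>>C[C:8]1(C)[O:1][N:3](C2CC2)[CH2:4][C@H:6]1C(=O)C(F)(F)F`, how high is the barrier at each level of theory, and how far does each value lie from the one at the level where the geometries were optimised?

The ring of the reacting atoms at the saddle point has five members: O1, N3, C4, C6 and C8. In `[CH2:4]=[N+:3]([O-:1])C1CC1`, N3 bears the cyclopropyl ring and a formal positive charge, O1 bears a formal negative charge, and C4 is a methylene end. In `C[C:8](C)=[CH:6]C(=O)C(F)(F)F`, C8 carries two methyl groups and C6 carries the trifluoroacetyl group. Two new bonds close the ring, C4-C6 and O1-C8. C4-N3 drops to a single bond, and C6-C8 drops to a single bond. As drawn, from left to right, this step is a 1,3-dipolar cycloaddition of a nitrone to an alkene. The saddle point in question is exo, with the trifluoroacetyl group as reference group, and s-cis.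

The saddle point and the minima on both sides were optimised at B3LYP-D3(BJ)/def2-SVP, and every other level is a single point on those geometries. What barrier does each level give? What reaction energy goes with it? How large is each shift against the geometry's own level?

Unless something else is named, barriers are counted from the separated molecules and given in electronic energy, in the gas phase, at B3LYP-D3(BJ)/def2-SVP. The geometry's own level gives a 4.0 kcal/mol barrier in electronic energy above the separated molecules at B3LYP-D3(BJ)/def2-SVP in the gas phase. Two single points keep the basis set of the optimisation. One of them yields a 14.2 kcal/mol barrier in electronic energy above the separated molecules at B3LYP/def2-SVP//B3LYP-D3(BJ)/def2-SVP in the gas phase. The other yields a 5.5 kcal/mol barrier in electronic energy above the separated molecules at ωB97X-D/def2-SVP//B3LYP-D3(BJ)/def2-SVP in the gas phase. Two further single points keep the name of the functional and take another basis set. The calculation arrives at a 3.8 kcal/mol barrier in electronic energy above the separated molecules at B3LYP-D3(BJ)/6-31G(d)//B3LYP-D3(BJ)/def2-SVP in the gas phase with the first of these. The second comes to a 9.2 kcal/mol barrier in electronic energy above the separated molecules at B3LYP-D3(BJ)/def2-TZVP//B3LYP-D3(BJ)/def2-SVP in the gas phase.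

Now the reaction energies, level by level in that order. The geometry's own level has a reaction energy of -28.2 kcal/mol in electronic energy between the separate, relaxed molecules of the two sides at B3LYP-D3(BJ)/def2-SVP in the gas phase. Next stands a reaction energy of -20.1 kcal/mol in electronic energy between the separate, relaxed molecules of the two sides at B3LYP/def2-SVP//B3LYP-D3(BJ)/def2-SVP in the gas phase. The following single point yields a reaction energy of -35.5 kcal/mol in electronic energy between the separate, relaxed molecules of the two sides at ωB97X-D/def2-SVP//B3LYP-D3(BJ)/def2-SVP in the gas phase. Then comes a reaction energy of -29.1 kcal/mol in electronic energy between the separate, relaxed molecules of the two sides at B3LYP-D3(BJ)/6-31G(d)//B3LYP-D3(BJ)/def2-SVP in the gas phase. The list closes with a reaction energy of -20.4 kcal/mol in electronic energy between the separate, relaxed molecules of the two sides at B3LYP-D3(BJ)/def2-TZVP//B3LYP-D3(BJ)/def2-SVP in the gas phase.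

How large are the shifts of the barrier? From B3LYP-D3(BJ)/def2-SVP to B3LYP/def2-SVP//B3LYP-D3(BJ)/def2-SVP the barrier, counted from the separated molecules, rises by 10.2 kcal/mol; both barriers are in electronic energy in the gas phase. Next, from B3LYP-D3(BJ)/def2-SVP to ωB97X-D/def2-SVP//B3LYP-D3(BJ)/def2-SVP the barrier, counted from the separated molecules, rises by 1.5 kcal/mol; both barriers are in electronic energy in the gas phase. Turning to the basis sets, from B3LYP-D3(BJ)/def2-SVP to B3LYP-D3(BJ)/6-31G(d)//B3LYP-D3(BJ)/def2-SVP the barrier, counted from the separated molecules, moves by 0.2 kcal/mol: the two values count as about the same; both barriers are in electronic energy in the gas phase. Finally, from B3LYP-D3(BJ)/def2-SVP to B3LYP-D3(BJ)/def2-TZVP//B3LYP-D3(BJ)/def2-SVP the barrier, counted from the separated molecules, rises by 5.2 kcal/mol; both barriers are in electronic energy in the gas phase. Outside that comparison, ωB97M-V/def2-TZVP, which benchmarks usually find more accurate, gives this step a barrier of 7.7 kcal/mol and a reaction energy of -33.2 kcal/mol on the same geometries.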